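The bonds that have to be made and broken stand in the labelled reaction `O=[C:2]1[CH2:3][CH:4]=[CH:6][C@@H:5](Cc2ccccc2)[O:9]1>>O=[C:2]=[O:9].c1ccc(C/[CH:5]=[CH:6]/[CH:4]=[CH2:3])cc1`. The step drawn here, read from left to right, is a retro-hetero-Diels-Alder loss of carbon dioxide from a 3,6-dihydro-2-pyranone to a diene. The reactant `O=[C:2]1[CH2:3][CH:4]=[CH:6][C@@H:5](Cc2ccccc2)[O:9]1` is a cyclic ester with a six-membered ring. Its ring runs from the carbonyl carbon C2 through C3, C4, C6 and C5 to the ring oxygen O9, and O9 closes back onto C2. C2 carries the exocyclic carbonyl oxygen besides O9 and C3. C3 is a methylene carbon between C2 and the alkene carbon C4. C4 and C6 are the two carbons of the ring double bond, and each bears one hydrogen. C5 is a stereocentre: it bears one hydrogen and a benzyl group and is bonded to C6 and O9. The methylene carbon of that benzyl group stands between C5 and an unsubstituted phenyl ring. Two bonds break: C3-C2 and C5-O9. These two share no atom, and O9-C2 links them. Their loss cuts the ring into a two-atom piece, C2 with O9, and a four-carbon piece, C3, C4, C6 and C5. No new bond joins atoms that are apart in the reactant. The other ring bonds change in order instead. O9-C2 rises to a double bond. C3-C4 rises to a double bond, and C6-C5 rises to a double bond. C4-C6 drops to a single bond. The two-atom piece leaves as carbon dioxide, `O=[C:2]=[O:9]`, with C2 at its centre and O9 as one of its two oxygens; the other oxygen is the carbonyl oxygen of the ester. The four-carbon piece is the diene `[CH2:3]=[CH:4]/[CH:6]=[CH:5]/Cc1ccccc1`. C3 is its terminal methylene, and C5 is its other end, carrying the benzyl group and one hydrogen. C5 is a stereocentre no longer, and the double bond between C6 and C5 is drawn trans, with the benzyl group and C4 on opposite sides. No hydrogen moves: C3 keeps two, and C4, C6 and C5 keep one each. One molecule goes in and two come out. At B3LYP-D3(BJ)/def2-SVP in the gas phase: electronic energies, counted from the minimum at the reactant end of the path; a bond's progress is the share made of its change in Wiberg bond order between the path's two ends. The barrier comes to 36.5 kcal/mol, the reaction energy to +1.7 kcal/mol. At the saddle point C3-C2 measures 1.76 Å (bond order 0.63) and C5-O9 measures 2.20 Å (bond order 0.26). There the two breaking bonds have come 53% of their way on the mean; in its class, 409 steps computed alike, the median is 53% and eight of ten lie between 50% and 56%: this step lies inside that span. These steps split at their median reaction energy, -0.4 kcal/mol: the half with the lower reaction energies has its saddle points at a median of 53%, the other half at 54%: within a point of each other: in this class the two halves do not part; this step is of the half with the higher reaction energies. Beside two other classes computed alike, from the most downhill on, each with its median reaction energy and the median of how far the bonds have come at its saddle points: 123 steps of the kind a 1,3-dipolar cycloaddition of an azomethine ylide to an alkyne: -67.2 kcal/mol, 21%; 120 steps of the kind a propargyl Claisen-type [3,3]-sigmatropic rearrangement to an allene: -24.9 kcal/mol, 38%; this step's own class, 409 steps: -0.4 kcal/mol, 53%. Over the steps of this step's class the bond in C3-C2's place is the further along at the saddle point in 0 of every 100, the one in C5-O9's place in 100; in 0 the two are level or no call can be made; in this step C5-O9 is the further along. In this step's class the bonds have come within 3 points of the class's median in eight of ten or more of the steps: so much to allow for on a next step of the class.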